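`C[c:1]1[n:9][n:4][n:2](-c2cccc(-c3ccccc3F)c2)[n:8]1`

Look at the ring before anything else. It has five members, one carbon and four nitrogens. C1 carries a methyl group and stands between N8 and N9, while N2 stands between N4 and N8 and carries an aryl group, a phenyl ring bearing a second, fluorinated phenyl ring. Here is the step as drawn: `C[c:1]1[n:9][n:4][n:2](-c2cccc(-c3ccccc3F)c2)[n:8]1>>C[C:1]#[N+:8][N-:2]c1cccc(-c2ccccc2F)c1.[N:9]#[N:4]`. The step drawn here, read from left to right, is a loss of dinitrogen from a 2,5-disubstituted tetrazole to a nitrile imine. What has to happen? C1-N9 breaks and N2-N4 breaks, in the same step, and that frees N4 and N9 as dinitrogen. In the drawn product, C1-N8 is a triple bond, N8 bears a positive charge and N2 a negative one.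

How high is the pass? Let a forecaster with the structures alone go first. The forecaster reasoned that disrupting an aromatic ring costs energy before any relief from dinitrogen is felt. The methyl group on C1 should help only slightly. The aryl group on N2 should matter more, by spreading the negative charge that would gather there. And where should the step end? The forecaster reasoned that dinitrogen is a very stable product. The nitrile imine would be a high-energy partner, and the ring's aromatic stabilization would be gone, so the step should end uphill in electronic energy. Aryl conjugation should limit that cost.

Now for the calculation. Barriers are counted from the minimum at the reactant end of the path; unless something else is named they are given in electronic energy, in the gas phase, at ωB97M-V/def2-TZVP//B3LYP-D3(BJ)/def2-SVP. Start with the bare electronic energy, where you meet a 46.9 kcal/mol barrier in electronic energy above the minimum at the reactant end of the path at ωB97M-V/def2-TZVP//B3LYP-D3(BJ)/def2-SVP in the gas phase. The blind forecast of 40.0 kcal/mol for the barrier in electronic energy above the minimum at the reactant end of the path at ωB97M-V/def2-TZVP//B3LYP-D3(BJ)/def2-SVP in the gas phase lies 6.9 kcal/mol under the calculated value.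

But which number do you quote for that same saddle point? Bring in zero-point energy and you have a 43.2 kcal/mol barrier in electronic energy with zero-point energy above the minimum at the reactant end of the path at ωB97M-V/def2-TZVP//B3LYP-D3(BJ)/def2-SVP in the gas phase. Enthalpy comes next, with a 43.9 kcal/mol barrier in enthalpy above the minimum at the reactant end of the path at ωB97M-V/def2-TZVP//B3LYP-D3(BJ)/def2-SVP in the gas phase.

What is a free energy of activation? It is the gap between the saddle point and the starting minimum at a given temperature, the quantity that enters the rate constant of the step. The harmonic treatment gives a 42.6 kcal/mol barrier in free energy (harmonic, 1 atm) above the minimum at the reactant end of the path at ωB97M-V/def2-TZVP//B3LYP-D3(BJ)/def2-SVP in the gas phase. Treat the low modes after Grimme and you reach a 42.6 kcal/mol barrier in free energy (low modes after Grimme, 1 atm) above the minimum at the reactant end of the path at ωB97M-V/def2-TZVP//B3LYP-D3(BJ)/def2-SVP in the gas phase. And the standard state? Switched over, the harmonic treatment comes to a 42.6 kcal/mol barrier in free energy (harmonic, 1 M) above the minimum at the reactant end of the path at ωB97M-V/def2-TZVP//B3LYP-D3(BJ)/def2-SVP in the gas phase. The same switch with the Grimme treatment brings a 42.6 kcal/mol barrier in free energy (low modes after Grimme, 1 M) above the minimum at the reactant end of the path at ωB97M-V/def2-TZVP//B3LYP-D3(BJ)/def2-SVP in the gas phase.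

Where does the step lead? The calculation reaches a reaction energy in electronic energy between the minima at the two ends of the path at B3LYP-D3(BJ)/def2-SVP in the gas phase that comes to 18.6 kcal/mol. It also yields a reaction energy in electronic energy between the minima at the two ends of the path at ωB97M-V/def2-TZVP//B3LYP-D3(BJ)/def2-SVP in the gas phase that comes to 20.4 kcal/mol. The blind forecast of 18.0 kcal/mol for the reaction energy in electronic energy between the minima at the two ends of the path at ωB97M-V/def2-TZVP//B3LYP-D3(BJ)/def2-SVP in the gas phase lies 2.4 kcal/mol under the calculated value.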